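Student: How far has each new bond come when this step reaches its transition state?

Tutor: What has to change between the two structures? Here is the step as drawn: `C/[N+:9]([CH2-:3])=[CH:8]/C#N.N#CC[N:5]=[CH2:1]>>C[N:9]1[CH2:3][CH2:1][N:5](CC#N)[C@@H:8]1C#N`. The step drawn here, read from left to right, is a 1,3-dipolar cycloaddition of an azomethine ylide to an imine. Partner A is `[CH2-:3]/[N+:9](C)=[CH:8]\C#N`, which bears C3, C8 and N9, and partner B is `[CH2:1]=[N:5]CC#N`, which bears C1 and N5.

Read partner A along its chain: C3 is a methylene end bonded to N9, N9 carries a methyl group and is double-bonded to C8, and C8 bears a cyano group. In partner B, C1 is a methylene end double-bonded to N5, and N5 carries the cyanomethyl group. Comparing the two sides of the arrow, two bonds form, C8-N5 and C3-C1, and N5-C1 and C8-N9 each drop to a single bond. The product as drawn holds a five-membered ring.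

Three questions stand open. Do the bonds change in one go, or does an intermediate lie on the way? Which new bond has come further at the saddle point? And which partner hands electrons to which?

Begin with the geometry. The optimised saddle point has C8-N5 at 2.52 Å and C3-C1 at 2.09 Å at the transition state. At the other end of the path, the ring holds C8-N5 at 1.46 Å at the product end of the path and C3-C1 at 1.55 Å.

Lengths alone leave the progress of each bond open, so we turn to bond orders. Here, by bond order is meant the Wiberg bond order in the IAO basis, by charge the IAO charge, at B3LYP-D3(BJ)/def2-SVP. The saddle point carries a C8-N5 bond order of 0.22 at the transition state and a C3-C1 bond order of 0.44. Two existing bonds deserve a look at that point: an N5-C1 bond order of 1.55 and a C3-N9 bond order of 1.27. C8-N5 has covered 22% of the way to its product bond order, and C3-C1 has covered 43% of the way to its product bond order. At the transition state, C3-C1 is further along than C8-N5. Along the path the bonds change in one stage, and the saddle point is early.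

Now the electrons. Partner A has given up 0.21 e of charge at the transition state, and partner B has taken up 0.21 e of charge at the transition state. On the orbital side, the gap from the HOMO of partner A to the LUMO of partner B at B3LYP-D3(BJ)/def2-SVP, 4.1 eV, is smaller than the gap from the HOMO of partner B to the LUMO of partner A at B3LYP-D3(BJ)/def2-SVP, 6.4 eV.

How high is the climb, and what does it pay for? From here on, what follows is electronic energy at ωB97M-V/def2-TZVP on geometries from B3LYP-D3(BJ)/def2-SVP in the gas phase, with each barrier counted from the complex of the two partners, wherever nothing else is named. In the calculation, the climb is a barrier of 9.5 kcal/mol above the complex of the two partners, in electronic energy at ωB97M-V/def2-TZVP//B3LYP-D3(BJ)/def2-SVP in the gas phase. The two structures demand 11.2 kcal/mol of electronic energy to distort partner A into its transition-state shape at B3LYP-D3(BJ)/def2-SVP in the gas phase. They also demand 10.2 kcal/mol of electronic energy to distort partner B into its transition-state shape at B3LYP-D3(BJ)/def2-SVP in the gas phase. Between the bent partners there is an electronic interaction energy of -23.2 kcal/mol between the two distorted partners at the transition state at B3LYP-D3(BJ)/def2-SVP in the gas phase.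

Where does the step end? The calculation closes it with a -46.4 kcal/mol reaction energy between the minima at the two ends of the path, in electronic energy at ωB97M-V/def2-TZVP//B3LYP-D3(BJ)/def2-SVP in the gas phase.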